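Start with what sits where in the drawing: `Clc1ccc([C:6]#[N+:9][S-:1])cc1.NC(=O)[CH:7]=[CH2:5]>>NC(=O)[C@@H:7]1[C:6](c2ccc(Cl)cc2)=[N:9][S:1][CH2:5]1`. On the left, C6 carries a phenyl ring with a chlorine para to it, and C6 is triply bonded to N9. N9 has the formal plus charge and is singly bonded to S1, which has the formal minus charge and nothing else attached. This partner is a nitrile sulfide: a chain of three atoms, C6, N9, S1, with the aryl group at the carbon end and bare sulfur at the other. The second partner is acrylamide: C7 carries one hydrogen and the carboxamide group, and C5 is the methylene end of the double bond, with two hydrogens and no substituent.

Each partner brings two ends. The chain has C6 and S1, the alkene has C7 and C5. The product as drawn pairs them this way: the aryl-bearing carbon C6 with the amide-bearing carbon C7, and the sulfur S1 with the methylene carbon C5. So C6-C7 is a new bond and S1-C5 is a new bond: two bonds form, and none breaks. C7-C5 drops to a single bond. The triple bond C6-N9 is drawn as a double bond in the product. The sulfur-nitrogen bond is drawn single on both sides.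

Walking round the product: C5, S1, N9, C6, C7 and back to C5 make a five-membered ring with sulfur and nitrogen as neighbours. The aryl group stays on C6, and the carboxamide group stays on C7. C7 is now a stereocentre, bearing hydrogen, the carboxamide group, C6 and C5. The formal charges of the chain are gone from the drawing.

How high is the pass on the way from the two partners to this ring?

No structure was relaxed in a solvent: each number there rests on single points at the gas-phase geometries and is set against the gas phase; energies are electronic, at B3LYP-D3(BJ)/def2-SVP, the barrier counted from the complex of the two partners; 0.5 kcal/mol or less counts as about the same. In the transition state of this step the carbonyl group of acrylamide is s-trans to the reacting double bond C7-C5. For this step the calculation finds a barrier of 10.6 kcal/mol in the gas phase. In the conductor-like model acetonitrile raises the barrier by 0.4 kcal/mol and toluene raises it by 0.2 kcal/mol: both count as about the same as in the gas phase. In SMD acetonitrile raises the barrier by 0.6 kcal/mol and toluene raises it by 0.6 kcal/mol. The conductor-like model and SMD lie within 0.5 kcal/mol of each other in the barrier, for each solvent. Charges are IAO charges. The labelled atoms are, as drawn, C6, N9 and S1 of the nitrile sulfide chain and C7 and C5 of the alkene, and at them C6-C7 and S1-C5 form, the triple bond C6-N9 becomes a double bond and C7-C5 drops to a single bond. The labelled atoms bear about as much charge, whatever its sign, at the transition state as at the reactant end of the path. Of every 100 steps computed alike whose labelled atoms bear about as much charge, signs aside, at the transition state, acetonitrile in the conductor-like model lowers the barrier in 51, leaves it about the same in 33 and raises it in 16: this step is one of the 33 with about the same barrier; in SMD acetonitrile raises this step's barrier.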